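In `O=[C:3]1[CH2:7][C@@:9](c2ccco2)(C(F)(F)F)[O:5]1`, C9 carries a trifluoromethyl group and a furan ring, C7 is a methylene carbon, and C3 holds the exocyclic carbonyl oxygen and is bonded to the ring oxygen O5. The step as drawn is `O=[C:3]1[CH2:7][C@@:9](c2ccco2)(C(F)(F)F)[O:5]1>>O=[C:3]=[CH2:7].FC(F)(F)[C:9](c1ccco1)=[O:5]`. The step drawn here, read from left to right, is a [2+2] cycloreversion of a beta-lactone to a ketene and a carbonyl compound. Read from the structures, C7-C9 and O5-C3 break, C7-C3 rises to a double bond in the ketene, and C9-O5 rises to a double bond in the ketone that carries the furan ring and the trifluoromethyl group. The saddle point and the minima on both sides were optimised at B3LYP-D3(BJ)/def2-SVP, and every other level below is a single point on those geometries. How high does the saddle point stand above the lactone, what reaction energy connects the lactone with the two separate products, and how far do these numbers differ from level to level? What follows is electronic energy at B3LYP-D3(BJ)/def2-SVP in the gas phase wherever nothing else is named, with each barrier counted from the reactant at its lowest located minimum. The calculation finds a barrier of 50.1 kcal/mol in electronic energy above the reactant at its lowest located minimum at B3LYP-D3(BJ)/def2-SVP in the gas phase. The products on the right of the arrow come with a 29.3 kcal/mol reaction energy in electronic energy between the separate, relaxed molecules of the two sides at B3LYP-D3(BJ)/def2-SVP in the gas phase. The first single point keeps the basis set of the optimisation. The lactone then faces a barrier of 50.7 kcal/mol in electronic energy above the reactant at its lowest located minimum at B3LYP/def2-SVP//B3LYP-D3(BJ)/def2-SVP in the gas phase. For the two products, this step yields a 24.1 kcal/mol reaction energy in electronic energy between the separate, relaxed molecules of the two sides at B3LYP/def2-SVP//B3LYP-D3(BJ)/def2-SVP in the gas phase. At B3LYP-D3(BJ)/def2-SVP, in electronic energy, the D3(BJ) dispersion term moves the barrier, counted from the reactant at its lowest located minimum, by 0.6 kcal/mol, which counts as about the same. The next single point keeps the basis set of the optimisation and replaces the functional. This single point gives a barrier of 56.4 kcal/mol in electronic energy above the reactant at its lowest located minimum at PBE0-D3(BJ)/def2-SVP//B3LYP-D3(BJ)/def2-SVP in the gas phase. For the products it yields a 37.5 kcal/mol reaction energy in electronic energy between the separate, relaxed molecules of the two sides at PBE0-D3(BJ)/def2-SVP//B3LYP-D3(BJ)/def2-SVP in the gas phase. In electronic energy in the gas phase, the change from B3LYP-D3(BJ)/def2-SVP to PBE0-D3(BJ)/def2-SVP//B3LYP-D3(BJ)/def2-SVP raises the barrier, counted from the reactant at its lowest located minimum, by 6.3 kcal/mol. The basis set is exchanged in the following single point, with the functional kept. The saddle point now stands at a barrier of 54.2 kcal/mol in electronic energy above the reactant at its lowest located minimum at PBE0-D3(BJ)/def2-TZVP//B3LYP-D3(BJ)/def2-SVP in the gas phase. The two products come with a 32.0 kcal/mol reaction energy in electronic energy between the separate, relaxed molecules of the two sides at PBE0-D3(BJ)/def2-TZVP//B3LYP-D3(BJ)/def2-SVP in the gas phase. In electronic energy in the gas phase, the change from B3LYP-D3(BJ)/def2-SVP to PBE0-D3(BJ)/def2-TZVP//B3LYP-D3(BJ)/def2-SVP raises the barrier, counted from the reactant at its lowest located minimum, by 4.1 kcal/mol. The remaining single point departs from the optimisation in both functional and basis set. It gives a barrier of 59.3 kcal/mol in electronic energy above the reactant at its lowest located minimum at M06-2X/6-31G(d)//B3LYP-D3(BJ)/def2-SVP in the gas phase. The products here carry a 36.2 kcal/mol reaction energy in electronic energy between the separate, relaxed molecules of the two sides at M06-2X/6-31G(d)//B3LYP-D3(BJ)/def2-SVP in the gas phase. In electronic energy in the gas phase, the change from B3LYP-D3(BJ)/def2-SVP to M06-2X/6-31G(d)//B3LYP-D3(BJ)/def2-SVP raises the barrier, counted from the reactant at its lowest located minimum, by 9.2 kcal/mol.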